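Question: for the rearrangement `C=[N:8][NH:6][N:2]=[C:5]=O>>[H]/[N:6]=[N:2]\[C:5](=O)[N:8]=C`, how high is the barrier, how long are the two changing bonds at the saddle point, and where on the path does the saddle point lie?

The forecaster could see the two drawn structures, the bonds that change, the method and the medium; it could see no energy, no length and no bond order. The reactant is `C=[N:8][NH:6][N:2]=[C:5]=O` and the product is `[H]/[N:6]=[N:2]\[C:5](=O)[N:8]=C`. In the reactant N8 carries a terminal methylene group and is bonded to N6, which bears a hydrogen atom. N6 is joined to N2, and N2 is joined to C5, which also carries the oxygen atom. In the product N8 sits on C5. So N8-C5 forms and N6-N8 breaks, while the drawn N6-N2 rises to a double bond and N2-C5 drops to a single bond. The reacting atoms N6, N2, C5 and N8 form a ring of four atoms at the transition state.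

From these structures the forecaster reasoned as follows. It thought that the lone pair on N8 should attack C5 readily, since C5 was thought to be the electrophilic carbon between oxygen and N2. The forecaster judged N6-N8 to be a weak bond whose loss should be repaid by the new double bond between N6 and N2. It expected a four-membered arrangement to overlap poorly, and it reasoned that this should keep the climb from being small. The forecaster concluded that the polar character of the attack should still ease the climb compared with a shift over an all-carbon frame. For the geometry the forecaster pictured both changing bonds as long and of like length. It expected N6-N8 to be stretched from a normal single bond, and it guessed that N8-C5 would be slightly longer still. The forecaster inferred that both bonds would stand midway in their change, so that the transition state should be central.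

Now the calculation, beginning with geometry. The bond that breaks starts with N6-N8 at 1.35 Å at the reactant end of the path, and the optimised saddle point has N6-N8 at 1.84 Å at the transition state. The forecast of 1.80 Å for N6-N8 is 0.04 Å shorter than the calculated value and counts as a hit. The bond that forms is found with N8-C5 at 1.57 Å, on its way to N8-C5 at 1.41 Å at the product end of the path. For this distance, the blind forecast of 1.85 Å for N8-C5 at the transition state is 0.28 Å longer than the calculated value. The saddle point carries a single imaginary frequency of 527i cm-1. In that mode N6-N8 makes up 97% of the stretching of the two forming and breaking bonds in the imaginary mode, and N8-C5 makes up 3% of the stretching of the two forming and breaking bonds in the imaginary mode.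

The energy comes next, and a convention is needed: unless something else is named, an energy here is an electronic energy at ωB97M-V/def2-TZVP on geometries from B3LYP-D3(BJ)/def2-SVP in the gas phase, and a barrier is counted from the minimum at the reactant end of the path. The climb to the four-membered saddle point comes out as a 46.0 kcal/mol barrier in electronic energy above the minimum at the reactant end of the path at ωB97M-V/def2-TZVP//B3LYP-D3(BJ)/def2-SVP in the gas phase. The blind forecast of 29.0 kcal/mol for the barrier in electronic energy above the minimum at the reactant end of the path at ωB97M-V/def2-TZVP//B3LYP-D3(BJ)/def2-SVP in the gas phase lies 17.0 kcal/mol under the calculated value. The whole step has a -4.6 kcal/mol reaction energy in electronic energy between the minima at the two ends of the path at ωB97M-V/def2-TZVP//B3LYP-D3(BJ)/def2-SVP in the gas phase.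

What remains is how far the bonds have come at the saddle point. A word on the quantities used: the bond orders are of Wiberg's kind, in the IAO basis and the charges are IAO charges, at B3LYP-D3(BJ)/def2-SVP. The computed structure shows an N8-C5 bond order of 0.76 at the transition state and an N6-N8 bond order of 0.60. The two bonds of the chain that only change their order show an N2-C5 bond order of 1.38 and an N6-N2 bond order of 1.30. Expressed as progress, N8-C5 stands at 72% of its change in bond order, whereas N6-N8 stands at 48% of its change in bond order. At the transition state, N8-C5 is further along than N6-N8. On average the two forming and breaking bonds stand at 60% of their change in bond order at the transition state. On the position of the saddle point along the path, the blind forecast that the transition state would be central does not hold: this is a late transition state.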